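`CC(=O)[C:7]1=[CH:5][CH2:6]N(C)[CH2:1]1`

An acetyl group stands on C7, a ring carbon that carries no hydrogen and is doubly bonded to C5. A methyl group stands on the ring nitrogen, which lies between C6 and C1, the two methylene carbons of the ring. H6 is one of the two hydrogens on C6, and H1 is one of the two on C1. The reaction, with these carbons labelled, is `CC(=O)[C:7]1=[CH:5][CH2:6]N(C)[CH2:1]1>>CC(=O)[c:7]1[cH:5][cH:6]n(C)[cH:1]1.[H][H]`.

As drawn, from left to right, this step is a loss of dihydrogen from a five-membered ring (a 1,4-elimination across the ring).

What is the reactant? `CC(=O)[C:7]1=[CH:5][CH2:6]N(C)[CH2:1]1` is a five-membered ring of four carbons and one nitrogen, and it has one ring double bond, C5-C7. C5 bears one hydrogen and is bonded to C6. C7 is bonded to C1 and to the carbonyl carbon of the acetyl group.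

Which bonds break? Two bonds break, H6-C6 and C1-H1, one at each of the ring carbons flanking the nitrogen.

Which bond forms? One bond forms, H6-H1, between the two departing hydrogens, and they leave as dihydrogen, `[H][H]`.

What happens to the carbon framework of the ring? C5-C7 drops to a single bond. C6-C5 rises to a double bond, and C7-C1 rises to a double bond.

What is the ring product? `CC(=O)[c:7]1[cH:5][cH:6]n(C)[cH:1]1` is a pyrrole, and what is new in it is a ring with two double bonds. C6 and C1 now each bear a single hydrogen, and the nitrogen stands between two doubly bonded carbons. The acetyl group stays on C7, and the methyl group stays on the nitrogen.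

Counted from the reactant at its lowest located minimum: electronic energies, gas phase, geometries from B3LYP-D3(BJ)/def2-SVP throughout.

The barrier of this step: 44.8 kcal/mol at B3LYP-D3(BJ)/def2-SVP; 45.6 kcal/mol at B3LYP-D3(BJ)/def2-TZVP; the move, +0.8 kcal/mol.

Its class, 149 steps computed alike, has a median of +0.9 kcal/mol for that change, with eight of ten from +0.3 kcal/mol to +1.7 kcal/mol: this step lies inside that span.

What to allow for on a next step of this class computed alike: 0.8 kcal/mol around the barrier at B3LYP-D3(BJ)/def2-SVP with the class's median added, as in eight of ten or more of these steps.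

For this step the sum is 45.7 kcal/mol and the barrier at B3LYP-D3(BJ)/def2-TZVP 45.6 kcal/mol: 0.1 kcal/mol apart, within the allowance.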